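In `C1CC([C@@H:5]2O[CH2:1][CH:4]=[CH:8]2)C1>>C1CC([c:5]2o[cH:1][cH:4][cH:8]2)C1.[H][H]`, the bond to be made is H5-H1 and the bonds to be broken are H5-C5 and C1-H1. One new bond joins two hydrogens, and two carbon-hydrogen bonds are lost from the ring.

Where do the two departing hydrogens start? H5 stands on C5, the ring carbon that also carries the cyclobutyl group. H1 stands on C1, a ring methylene carbon, and the second hydrogen on C1 remains there in the product. C5 and C1 are both bonded to the ring oxygen, so the two hydrogens leave from the carbons on either side of it.

What becomes of the ring? The starting ring has five members: C5, the oxygen, C1, C4 and C8. The product ring has the same five members in the same sequence, so no ring bond breaks. The dihydrofuran becomes a furan with the cyclobutyl group on C5, and dihydrogen leaves as a second product.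

What happens to the double bond? As drawn, the reactant has one double bond in the ring, between C4 and C8. C8-C4 drops to a single bond. C5-C8 rises to a double bond, and C4-C1 rises to a double bond. The product is thus drawn with two ring double bonds, each reaching one of the carbons that has lost a hydrogen. C4 and C8 carry one hydrogen each in both structures.

What else differs between the two drawings? C5 is a stereocentre in the reactant, with four different groups on it. In the product it has three neighbours: the oxygen, C8 and the cyclobutyl group. The four-membered ring of that group is drawn alike on both sides.

How high is the barrier to this loss of dihydrogen?

No structure was relaxed in a solvent: each number there rests on single points at the gas-phase geometries and is set against the gas phase; energies are electronic, at B3LYP-D3(BJ)/def2-SVP, the barrier counted from the minimum at the reactant end of the path; 0.5 kcal/mol or less counts as about the same.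

The calculation finds a barrier of 50.1 kcal/mol in the gas phase for this step.

In acetonitrile the conductor-like model leaves the barrier unchanged to the tenth of a kcal/mol and SMD raises it by 0.1 kcal/mol: both count as about the same as in the gas phase.

In toluene the conductor-like model leaves the barrier unchanged to the tenth of a kcal/mol and SMD raises it by 0.1 kcal/mol: both count as about the same as in the gas phase.

In the conductor-like model the barrier comes out about the same in acetonitrile and in toluene: 0.0 kcal/mol apart.

The charges are IAO charges.

The named atoms are the ring carbons C1, C4, C5 and C8 and the hydrogens H5 and H1: H5-H1 forms, H5-C5 breaks, C1-H1 breaks, C5-C8 rises to a double bond, C4-C1 rises to a double bond and C8-C4 drops to a single bond.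

Signs aside, the named atoms bear 0.14 e less charge at the transition state than at the reactant end of the path.

In every 100 steps computed alike whose named atoms bear over 0.10 e less charge, signs aside, at the transition state, acetonitrile in the conductor-like model lowers the barrier in 31, raises it in 33 and leaves it about the same in 36: this step belongs to the 36 with about the same barrier; in SMD acetonitrile leaves this step's barrier about the same.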